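`C[N:10]1[C:8](=[O:7])[C:2](=[O:6])[CH:5]=[C:1]1c1cccc(F)c1`

You have two bonds to break here, N10-C8 and C8-C2, and you can find both in the reaction as drawn: `C[N:10]1[C:8](=[O:7])[C:2](=[O:6])[CH:5]=[C:1]1c1cccc(F)c1>>C/[N:10]=[C:1](\c1cccc(F)c1)[CH:5]=[C:2]=[O:6].[C-:8]#[O+:7]`. As drawn, from left to right, this step is a loss of carbon monoxide from a pyrrole-2,3-dione to an imidoylketene. And the bonds to make? Look for a new link between atoms that start apart, and you find none: each new bond order on the right lies between atoms already joined on the left.

What is the molecule on the left? The reactant, `C[N:10]1[C:8](=[O:7])[C:2](=[O:6])[CH:5]=[C:1]1c1cccc(F)c1`, is a five-membered ring of N10, C8, C2, C5 and C1. N10 carries a methyl group. C8 and C2 are neighbouring carbonyl carbons, C8 bearing O7 and C2 bearing O6. C5 carries one hydrogen, and C1 carries a meta-fluorophenyl ring.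

And on the right? You now have two molecules. The open chain `C/[N:10]=[C:1](/[CH:5]=[C:2]=[O:6])c1cccc(F)c1` is the imidoylketene, its atoms running from N10 to C1 to C5 to C2 to O6. The small one, `[C-:8]#[O+:7]`, is carbon monoxide, made of C8 and O7 alone.

Now take the remaining bonds one at a time. With N10-C8 gone, the partners of N10 are its methyl carbon and C1, and N10-C1 rises to a double bond. C5-C1 drops to a single bond. With C8-C2 gone, the partners of C2 are C5 and O6, and C2-C5 rises to a double bond. C8-O7 rises to a triple bond, and the drawing puts a negative formal charge on C8 and a positive one on O7.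

All energies are electronic energies in the gas phase; the two levels differ in how the energy is computed, not in the structures: the geometries are those of B3LYP-D3(BJ)/def2-SVP; each reaction energy is taken between the separate, relaxed molecules of the two sides. The reaction energy of this step is 41.3 kcal/mol at B3LYP-D3(BJ)/def2-SVP, 31.9 kcal/mol at B3LYP-D3(BJ)/def2-TZVP: a shift of -9.4 kcal/mol. Among the 226 steps counted for this class, the median shift is -9.1 kcal/mol, with eight of ten between -9.6 kcal/mol and -8.5 kcal/mol; among those counted, this step lies inside that span. Given a further step of the class, take 9.1 kcal/mol off its reaction energy at B3LYP-D3(BJ)/def2-SVP to estimate the one at B3LYP-D3(BJ)/def2-TZVP, give or take 0.6 kcal/mol (how far that span reaches from its median); that margin is on the change of level alone. Applied to this step, the rule turns 41.3 kcal/mol into 32.2 kcal/mol (less 9.1 kcal/mol), against 31.9 kcal/mol at B3LYP-D3(BJ)/def2-TZVP, 0.3 kcal/mol away, inside the margin.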